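Start with what sits on the reacting atoms, as drawn in `CC(C)O[C:8](=[CH2:4])[N-:3][N+:7]#[C:9]c1ccccc1>>CC(C)O[C:8]1=[N:3][N:7]=[C:9](c2ccccc2)[CH2:4]1`. As drawn, from left to right, this step is a 1,5-electrocyclisation of an N-vinyl nitrile imine.

C9 carries a phenyl group and is triply bonded to N7. N7 bears the formal positive charge and is singly bonded to N3, which bears the formal negative charge. That run of C9, N7 and N3 is the nitrile imine part. N3 is also bonded to C8, and C8 carries an isopropoxy group through its oxygen, so the ether group sits on the inner vinyl carbon. C8 is doubly bonded to C4, a terminal methylene carbon with two hydrogens and nothing else on it. Note to self: read the chain in the order C4, C8, N3, N7, C9. Its two ends are C4 with its hydrogens and C9 with its phenyl group. The phenyl and isopropoxy groups stay outside the bond changes; every changing bond lies inside that five-atom chain.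

Now the changes. C9-C4 forms, joining the two chain ends, so a ring closes. This is the one new sigma link, and nothing breaks as drawn. N3-C8 rises to a double bond. C8-C4 drops to a single bond. C9-N7 goes from triple to double as drawn. N3-N7 is drawn single on both sides.

The product is a neutral five-membered ring with two adjacent nitrogens. In it C8 bears the isopropoxy group, C9 bears the phenyl group, and C4 is a ring methylene between them.

Geometries from B3LYP-D3(BJ)/def2-SVP; on them electronic energies in the gas phase, barriers from the reactant at its lowest located minimum. At B3LYP-D3(BJ)/def2-SVP this step's barrier is 14.6 kcal/mol, at B3LYP-D3(BJ)/def2-TZVP 13.9 kcal/mol: a move by -0.7 kcal/mol. Of its class 100 steps are computed alike: for them that move has a median of -1.2 kcal/mol, and eight of ten lie between -1.5 kcal/mol and -0.8 kcal/mol: this step lies over the upper end of that span. Add the class's median to a barrier at B3LYP-D3(BJ)/def2-SVP: in eight of ten or more of these steps the sum lay within 0.4 kcal/mol of the barrier at B3LYP-D3(BJ)/def2-TZVP; on a next step of the class allow for as much. For this step the sum is 13.4 kcal/mol and the barrier at B3LYP-D3(BJ)/def2-TZVP 13.9 kcal/mol: 0.5 kcal/mol apart, outside the allowance; without the median added the miss is 0.7 kcal/mol; this step is one of the 100 steps counted.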